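Begin with what the forecaster could see: the structures, the bonds that change, the level, the medium and the question asked. What could it not see? Not one number of the calculation. You are going to stand where it stood, so look at the reaction as it was drawn: `Clc1ccc(/[CH:8]=[S+:4]/[O-:7])cc1.c1cc([C:9]#[CH:6])co1>>Clc1ccc([C@@H:8]2[S:4][O:7][CH:6]=[C:9]2c2ccoc2)cc1`

The step drawn here, read from left to right, is a 1,3-dipolar cycloaddition of a sulfine (a thiocarbonyl oxide) to an alkyne. Partner A is `[O-:7]/[S+:4]=[CH:8]/c1ccc(Cl)cc1`, which bears S4, O7 and C8, and partner B is `[CH:6]#[C:9]c1ccoc1`, which bears C6 and C9.

Now read the drawing with me. In partner A, S4 stands between C8 and O7, and C8 carries the chlorophenyl group. In partner B, C9 carries the furan ring, and C6 is the end of the triple bond, with a hydrogen on it. Which bonds must form? C8-C9 and O7-C6 are the two new bonds, and they close a ring of five atoms: C8, S4, O7, C6 and C9. C8-S4 drops to a single bond. C9-C6 is drawn triple on the left and double on the right.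

What did the forecaster make of these structures? It pictured a polarized sulfine. It reasoned that the oxygen would carry negative charge and, probably mistakenly, that C8 would be the nucleophilic end, which in a sulfine is usually taken to be the oxygen. It reasoned that C9 would be the better acceptor, since the furan ring could stabilize developing character there. It expected the two forming bonds to differ: C8-C9 should be the more advanced and the shorter, and O7-C6 should lag and be the longer.

What about the height of the barrier? The forecaster reasoned that a sulfine should be a sluggish dipole, and it thought an alkyne a stiffer partner. It concluded that both should push the barrier up.

And the look of the transition state? The forecaster expected the ring closure to release considerable energy. It expected one bond to be well advanced already at the saddle point. It concluded that the transition state would be central.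

Now turn to the calculation, and take things one at a time. The path has a single stage.

Start with the geometry, since you can picture it most easily. How long is the new carbon-carbon contact at the saddle point? The optimised structure has a C8-C9 distance of 2.43 Å at the transition state, set beside a C8-C9 distance of 1.52 Å at the product end of the path. The blind forecast of 2.20 Å for C8-C9 at the transition state was 0.23 Å too short.

And the contact between oxygen and carbon? Here the computed path has an O7-C6 distance of 1.93 Å, set beside an O7-C6 distance of 1.35 Å at the product end of the path. The blind forecast of 2.45 Å for O7-C6 at the transition state was 0.52 Å too long.

Distances are only one way to measure the progress of a bond, so ask next how far the electrons have moved. The bond orders are of Wiberg's kind, in the IAO basis and the charges are IAO charges, at B3LYP-D3(BJ)/def2-SVP. The saddle point carries a C8-C9 bond order of 0.24 at the transition state and an O7-C6 bond order of 0.42. Among the bonds present in the partners you find a C8-S4 bond order of 1.30, a C9-C6 bond order of 2.39 and an O7-S4 bond order of 1.09.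

How far along the way is that? C8-C9 has made 24% of its change in bond order, and O7-C6 has made 37% of its change in bond order. The two forming bonds have made 31% of their change in bond order on average, and the calculation assigns a synchronicity of 0.78 at the transition state. As for the look of the transition state, the blind forecast that the transition state would be central does not hold: this is an early transition state.

What does all this mean in energy? Energies are given in electronic energy at ωB97M-V/def2-TZVP//B3LYP-D3(BJ)/def2-SVP in the gas phase, unless something else is named, and a barrier is counted from the separated molecules. For the whole step, from the separate molecules to the ring, the calculation arrives at a -52.4 kcal/mol reaction energy in electronic energy between the separate, relaxed molecules of the two sides at ωB97M-V/def2-TZVP//B3LYP-D3(BJ)/def2-SVP in the gas phase.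

Where does the cost of reaching the saddle point go? You can pull the two partners apart in their saddle-point shapes and price each one alone. The electronic distortion energy of partner A at B3LYP-D3(BJ)/def2-SVP in the gas phase, 11.4 kcal/mol, is larger than that of partner B, 9.1 kcal/mol. The 11.4 kcal/mol of electronic energy to distort partner A, the 9.1 kcal/mol of electronic energy to distort partner B and the electronic interaction energy of -12.3 kcal/mol between them add up to the barrier of 8.2 kcal/mol in electronic energy above the separated molecules at B3LYP-D3(BJ)/def2-SVP in the gas phase.

And the medium around the molecules? Going from the gas phase to the SMD (solvation model based on density) continuum model of toluene at B3LYP-D3(BJ)/def2-SVP, in electronic energy, raises the barrier, counted from the separated molecules, by 2.1 kcal/mol. Going from the gas phase to the SMD (solvation model based on density) continuum model of acetonitrile at B3LYP-D3(BJ)/def2-SVP, in electronic energy, raises the barrier, counted from the separated molecules, by 3.0 kcal/mol.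

So how high is the barrier? With the saddle point and the minima on both sides kept as optimised at B3LYP-D3(BJ)/def2-SVP, the barrier in electronic energy above the separated molecules in the gas phase comes to 8.2 kcal/mol at B3LYP-D3(BJ)/def2-SVP, 21.3 kcal/mol at B3LYP/6-31G(d), 7.9 kcal/mol at PBE0-D3(BJ)/def2-SVP, 16.2 kcal/mol at ωB97X-D/6-311+G(d,p) and 20.1 kcal/mol at ωB97M-V/def2-TZVP. The blind forecast of 17.0 kcal/mol for the barrier in electronic energy above the separated molecules at ωB97M-V/def2-TZVP//B3LYP-D3(BJ)/def2-SVP in the gas phase was 3.1 kcal/mol too low.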